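Take nothing on trust, and start from what is drawn: `C/[N+:2]([O-:9])=[CH:7]/c1ccccc1F.C1CC1[C:4]#[CH:8]>>C[N:2]1[O:9][C:4](C2CC2)=[CH:8][C@@H:7]1c1ccccc1F`.

As drawn, from left to right, this step is a 1,3-dipolar cycloaddition of a nitrone to an alkyne.

At the reactant end of the path, the bonds are still those drawn on the left. Check them atom by atom. N2 carries a methyl group and a formal positive charge, and it is bonded to O9, which bears the formal negative charge. N2 is also double-bonded to C7, and C7 carries one hydrogen and a phenyl ring with fluorine on the ring carbon next to the point of attachment. The partner is a terminal alkyne: C4 carries the cyclopropyl group, C8 carries the hydrogen, and a triple bond joins the two.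

Now the right-hand side. The product as drawn has a five-membered ring. Walk round it from N2 and you meet O9, C4, C8 and C7, then N2 again. Two bonds must form, C7-C8 and O9-C4. The labels settle the pairing: O9 ends up on C4, the carbon with the cyclopropyl group, and C7 ends up on C8, the carbon with the hydrogen. In the product, C7-N2 is drawn as a single bond and C8-C4 as a double bond.

A sceptic wants the terms fixed next. For the energies, unless something else is named, an energy here is an electronic energy at B3LYP-D3(BJ)/def2-SVP in the gas phase and a barrier is counted from the complex of the two partners. For the bonds, bond orders are Wiberg bond orders in the IAO basis.

Where does the transition state lie? The transition state is reached at 40% of the stretch of the path in which the bonds change.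

What do C7-C8 and O9-C4 look like at that saddle point? 40% of the way along the stretch of the path in which the bonds change, the electronic energy at B3LYP-D3(BJ)/def2-SVP in the gas phase lies 20.6 kcal/mol above the complex of the two partners; C7-C8 measures 2.16 Å (bond order 0.35), O9-C4 measures 2.13 Å (0.30).

How high is the climb to it? The calculation gives a barrier of 20.6 kcal/mol in electronic energy above the complex of the two partners at B3LYP-D3(BJ)/def2-SVP in the gas phase. For a second opinion, there stands beside it a barrier of 22.3 kcal/mol in electronic energy above the complex of the two partners at ωB97M-V/def2-TZVP//B3LYP-D3(BJ)/def2-SVP in the gas phase.

How far have the two forming bonds moved at the saddle point? At the transition state the two forming bonds stand, on average, at 32% of their change in bond order; under 40% counts as early and over 60% as late, so it is early; the per cent of the stretch measures something else, the place on the way.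

Along the path the bonds change in one stage.

What are C7-C8 and O9-C4 like beyond the transition state? 96% of the way along the stretch of the path in which the bonds change, the electronic energy at B3LYP-D3(BJ)/def2-SVP in the gas phase lies 21.9 kcal/mol below the complex of the two partners; C7-C8 measures 1.57 Å (bond order 0.94), O9-C4 measures 1.50 Å (0.93).

One caution: the path goes on beyond the point at 96% of that stretch: the energy there is still 13.2 kcal/mol above the minimum at the product end of the path. The step carries a -35.1 kcal/mol reaction energy in electronic energy between the minima at the two ends of the path at B3LYP-D3(BJ)/def2-SVP in the gas phase.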